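What happens to the bonds in `O=[CH:6][NH:5]N[C:7](=O)[OH:4]>>O=[CH:6][OH:4].O=[C:7]1N[NH:5]1`, what barrier does this step have in each of two kinds of calculation on one set of geometries, and what is to be allowed for on a next step of its class? Sorted by what happens to the bonds, this step stands with steps that start from one molecule, from two public data sets, recomputed alike, in which likewise a carbon-nitrogen bond forms, a carbon-oxygen bond forms, a carbon-nitrogen bond breaks and a carbon-oxygen bond breaks. For the class it counts which bonds change and which of them share an atom, nothing else in the molecule; no member has more than 10 non-hydrogen atoms.

The reactant `O=[CH:6][NH:5]N[C:7](=O)[OH:4]` is a chain of two nitrogens with a carbonyl carbon at each end. N5 carries one hydrogen and the formyl group, whose carbon is C6, with its own hydrogen and its doubly bonded oxygen. The other nitrogen also carries one hydrogen and links N5 to C7. C7 is the carbon of a carboxyl group: it bears a doubly bonded oxygen and the hydroxyl oxygen O4, which holds the acid hydrogen. N5-C6 breaks, and the formyl carbon leaves the chain. C7-O4 breaks, and the hydroxyl group leaves C7. C6-O4 forms, and N5-C7 forms. At the saddle point the reacting atoms N5, C6, O4 and C7 make a ring of four atoms. One product is formic acid, `O=[CH:6][OH:4]`, in which C6 now bears the hydroxyl oxygen O4 in place of N5. The other is diaziridinone, `O=[C:7]1N[NH:5]1`, with a new ring of three atoms: one carbon and two nitrogens. C7 there bears its carbonyl oxygen and both nitrogens.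

Counted from the minimum at the reactant end of the path: electronic energies, gas phase, geometries from B3LYP-D3(BJ)/def2-SVP throughout. This step's barrier is 93.4 kcal/mol at B3LYP-D3(BJ)/def2-SVP and 91.6 kcal/mol at ωB97M-V/def2-TZVP: it moves by -1.8 kcal/mol. Over 107 steps of the class, computed alike, that change has a median of +1.4 kcal/mol; its middle eight tenths run from -1.9 kcal/mol to +6.9 kcal/mol: this step lies inside that span. A median move of +1.4 kcal/mol is less than the scatter around it: the allowance counts for more than the median; the barrier at ωB97M-V/def2-TZVP of a next step computed alike is estimated by its barrier at B3LYP-D3(BJ)/def2-SVP with the class's median added, give or take 5.5 kcal/mol: of the steps counted, eight of ten or more bear that out. 1.8 kcal/mol is this step's miss with nothing added, 3.2 kcal/mol its miss with the median added (93.4 kcal/mol gives 94.8 kcal/mol, against 91.6 kcal/mol at ωB97M-V/def2-TZVP); the second is within the allowance; for this one step adding the median widens the miss. This step is itself among the 107 steps counted.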